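What does the step `C[C:6]#[C:4][C:7]1([O:9][S:3]C)CCCC1>>C[C:6](=[C:4]=[C:7]1CCCC1)[S@@:3](C)=[O:9]` do to its bonds, and what can be said of its barrier? The bond C6-S3 has to be made and the bond C7-O9 has to be broken. The step drawn here, read from left to right, is a [2,3]-sigmatropic rearrangement of a propargylic sulfenate to an allenyl sulfoxide. The reactant is `C[C:6]#[C:4][C:7]1([O:9][S:3]C)CCCC1`. Its carbon C7 belongs to a five-membered carbocycle and bears two further groups: the propynyl chain, joined through C4, and the oxygen O9. O9 links C7 to S3, and S3 bears a methyl group. At the other end of the triple bond C6-C4, C6 bears a methyl group too. The new bond joins S3 to C6, the alkyne carbon that is not attached to C7. At the saddle point the reacting atoms C6, C4, C7, O9 and S3 form a ring of five atoms. In the product `C[C:6](=[C:4]=[C:7]1CCCC1)[S@@:3](C)=[O:9]`, C6-C4 is a double bond, C4-C7 rises to a double bond and O9-S3 rises to a double bond. C6, C4 and C7 now make up an allene, with C7 free of oxygen, and S3 is a stereocentre as drawn, bearing O9, its methyl group and C6. Counted from the reactant at its lowest located minimum: electronic energies, gas phase, geometries from B3LYP-D3(BJ)/def2-SVP throughout. At B3LYP-D3(BJ)/def2-SVP this step's barrier is 19.8 kcal/mol, at B3LYP-D3(BJ)/def2-TZVP 14.4 kcal/mol: a move by -5.4 kcal/mol. The moves of 138 steps computed alike in its class have the median -5.2 kcal/mol; between -6.1 kcal/mol and -4.3 kcal/mol fall eight of ten moves: this step lies inside that span. Take what B3LYP-D3(BJ)/def2-SVP gives for the barrier of a next step computed alike, add the class's median, and the result estimates the B3LYP-D3(BJ)/def2-TZVP barrier within an allowance of 0.9 kcal/mol: eight of ten or more of the steps counted came within the allowance. Left as they are, this step's two barriers are 5.4 kcal/mol apart; with the median added the sum reads 14.6 kcal/mol and misses by 0.2 kcal/mol: within the allowance. The 138 steps counted do not include this step.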